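A: The forecaster could see the structures and the list of bonds that change. It could see no number of the calculation.

B: Then start from the drawing it had.

A: Here it is: `O=[C:8]1[O:4][CH2:7][CH:5]=[CH:1][C@@H:3]1c1ccncc1>>O=[C:8]=[O:4].c1cc(/[CH:3]=[CH:1]/[CH:5]=[CH2:7])ccn1`.

B: What is the step called?

A: The step drawn here, read from left to right, is a retro-hetero-Diels-Alder loss of carbon dioxide from a 3,6-dihydro-2-pyranone to a diene.

B: Read the left side for me.

A: The ring has six atoms: C8, O4, C7, C5, C1 and C3. C8 is the carbonyl carbon and O4 is the ring oxygen. C7 is a methylene, C1 and C5 carry the double bond, and C3 bears the pyridyl ring.

B: What has to change?

A: Two bonds break, C3-C8 and C7-O4. Carbon dioxide leaves. C1-C5 drops to a single bond, and C3-C1, C5-C7 and O4-C8 each rise to a double bond.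

B: What would somebody with only this drawing say about the height of the climb?

A: The forecaster reasoned that the step would be one pericyclic event. It argued that the loss of a very stable small molecule should ease the fragmentation. It also reasoned that two single bonds would have to stretch past their equilibrium length. It concluded that a barrier would remain from that stretching.

B: And the two breaking bonds?

A: The forecaster thought the pyridyl ring would delocalize the character developing at C3. It argued that the departure of C8 would be aided by the forming carbon dioxide. It judged C7 a plain methylene with no such help. The forecaster expected C3-C8 to be the more advanced bond. It expected C7-O4 to stay tighter, since a carbon-oxygen bond should start shorter.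

B: And the look of the saddle point as a whole?

A: The forecaster pictured both bonds as partly broken. It expected the diene conjugation to be partly developed and the carbon dioxide to be still bent. It concluded that the transition state would sit in the middle of the path.

B: Now the calculation. What convention do its energies follow?

A: Barriers are counted from the minimum at the reactant end of the path; unless something else is named they are given in electronic energy, in the gas phase, at ωB97M-V/def2-TZVP//B3LYP-D3(BJ)/def2-SVP.

B: What does the whole step come to?

A: The calculation arrives at a reaction energy in electronic energy between the minima at the two ends of the path at ωB97M-V/def2-TZVP//B3LYP-D3(BJ)/def2-SVP in the gas phase that comes to -4.3 kcal/mol.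

B: And the climb?

A: The step needs a barrier of 43.4 kcal/mol in electronic energy above the minimum at the reactant end of the path at ωB97M-V/def2-TZVP//B3LYP-D3(BJ)/def2-SVP in the gas phase. The blind forecast of 32.0 kcal/mol for the barrier in electronic energy above the minimum at the reactant end of the path at ωB97M-V/def2-TZVP//B3LYP-D3(BJ)/def2-SVP in the gas phase came out 11.4 kcal/mol too low.

B: Is this a genuine saddle point on a simple path?

A: The optimised structure has a single imaginary frequency of 645i cm-1, and the path runs in one stage.

B: Take the carbon-carbon bond.

A: The computed path gives a C3-C8 distance of 1.54 Å at the reactant end of the path and a C3-C8 distance of 1.88 Å at the transition state. The forecast of 2.25 Å for C3-C8 came out 0.37 Å too long.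

B: The carbon-oxygen bond?

A: Here the optimised structures have a C7-O4 distance of 1.43 Å at the reactant end of the path and a C7-O4 distance of 2.06 Å at the transition state. The forecast of 2.05 Å for C7-O4 came out 0.01 Å too short, which counts as a hit.

B: Lengths are one measure. What is the other?

A: Bond orders are Wiberg bond orders in the IAO basis and charges are IAO charges, at B3LYP-D3(BJ)/def2-SVP. The breaking bonds carry a bond order of 0.52 for C3-C8 at the transition state and a bond order of 0.34 for C7-O4. C3-C8 has covered 44% of the way to its product bond order, and C7-O4 has covered 63% of the way to its product bond order. C7-O4 is further along than C3-C8 at the transition state. The blind forecast that C3-C8 would be more advanced and C7-O4 would stay tighter does not hold.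

B: What of the bonds along the chain from C3 to C7?

A: The chain carries a bond order of 1.28 for C3-C1 at the transition state, a bond order of 1.46 for C1-C5 and a bond order of 1.44 for C5-C7. The departing carbon dioxide has a bond order of 1.52 for O4-C8.

B: How do the two breaking bonds compare overall?

A: The two breaking bonds have made 54% of their change in bond order on average, and the calculation adds a synchronicity of 0.83 at the transition state.

B: Where on the path does that leave the saddle point?

A: The blind forecast that the transition state would be central holds: this is a central transition state.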